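`Fc1ccc([C@H:4]2[CH:7]=[CH:9][S:1]2)cc1>>Fc1ccc(/[CH:4]=[CH:7]/[CH:9]=[S:1])cc1`

`C[C@@H:4]1[CH:7]=[CH:9][S:1]1>>C/[CH:4]=[CH:7]/[CH:9]=[S:1]`

One class holds both reactions shown: taken from left to right as drawn, either one is a four-electron ring opening of a 2H-thiete.

The single change between the two structures is the group on C4: a 4-fluorophenyl ring in the 4-fluorophenyl member, a methyl group in the methyl member. On the left-hand side of each reaction stands a four-membered ring of S1, C4, C7 and C9, in which C4 is bonded to S1 and C7, and C7 is double-bonded to C9, which is singly bonded to S1. On the right-hand side stands an open chain in which the atoms run C4, C7, C9, S1, with S1 at its end. The bond changes are the same in both members. S1-C4 breaks, and the ring is gone with it. C7-C4 rises to a double bond, and S1-C9 rises to a double bond; the left-hand side has neither. C9-C7 drops to a single bond. In both members the changed group is attached directly to C4, on each side of the reaction, so it sits on an atom whose bonds change: C4 is a ring carbon bonded to S1 on the left-hand side and a carbon of the double bond to C7 on the right-hand side. In the 4-fluorophenyl member the fluorine stands on the ring carbon opposite that attachment.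

Structures are not part of the comparison: reactants and products are those of B3LYP-D3(BJ)/def2-SVP, and so are the harmonic frequencies; both reaction energies are defined alike: the difference between the reactant and the product, each at its lowest located minimum, with the left-hand side subtracted; lower means further towards the negative; at 1.0 kcal/mol or less apart, two reaction energies are too close to call; what is compared throughout is the reaction energy at B3LYP-D3(BJ)/def2-SVP in the gas phase; a molecule's zero-point-corrected energy takes in, beside the electronic energy, the energy that its harmonic vibrations keep at absolute zero. In electronic energy the reaction energy of the 4-fluorophenyl member is -14.7 kcal/mol and that of the methyl member -11.0 kcal/mol, so that the 4-fluorophenyl member lies 3.7 kcal/mol lower. For the reaction energy in the zero-point-corrected energy the calculation returns -14.6 kcal/mol for the 4-fluorophenyl member and -11.4 kcal/mol for the methyl member: a difference of 3.2 kcal/mol, and the 4-fluorophenyl member lies lower. On paper, the methyl member's reaction forwards and the 4-fluorophenyl member's backwards add up to an exchange, whose energy is the methyl member's reaction energy less the 4-fluorophenyl member's. On going from electronic energy to the zero-point-corrected energy the reaction energy of the 4-fluorophenyl member shifts by +0.1 kcal/mol, the one of the methyl member by -0.4 kcal/mol: the difference goes from +3.7 kcal/mol to +3.2 kcal/mol, a change of 0.5 kcal/mol. From 31 reactions of this class 35 pairs were formed and counted: the median shift of a reaction energy is 0.1 kcal/mol in size, the median change of a difference 0.2 kcal/mol; eight in ten differences change by 0.3 kcal/mol or less; ranking is possible in electronic energy for 26 pairs: in the zero-point-corrected energy the ranking comes out the same in 26, opposite in none, too close to call in none; this pair is part of that count. For one more pair from the class, the difference in electronic energy is kept as the estimate in the zero-point-corrected energy, with 0.3 kcal/mol either way covering eight cases out of ten; in 26 of the 26 ranked pairs the lower member stays the same; for a single reaction energy the median shift, 0.1 kcal/mol, is not above the 0.2 kcal/mol by which a difference changes; the counts compare one setting with the other and give no verdict on the harmonic treatment. This pair's own difference changes by 0.5 kcal/mol between the two settings, outside the rule's 0.3 kcal/mol; in electronic energy as in the zero-point-corrected energy, the lower reaction energy belongs to the 4-fluorophenyl member.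

How often such an estimate holds was counted on some computed cases of the class; for further cases it may hold less often.

With the geometries unchanged, a better level, ωB97M-V/def2-TZVP, gives electronic reaction energies of -7.1 kcal/mol for the 4-fluorophenyl member and -5.1 kcal/mol for the methyl member.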